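Take the reaction as drawn, `CC(C)(C)O[C:9]1=[CH:4][O:6][C@H:1]1C>>CC(C)(C)O/[C:9](=[CH:1]\C)[CH:4]=[O:6]`, and ask which bonds among the labelled atoms have to be made and broken. As drawn, from left to right, this step is a four-electron ring opening of a 2H-oxete. Which bond has to go? O6-C1 breaks, and it is the one bond that is lost outright. Does any bond form between atoms that were unconnected? None does. What, then, becomes of the other three bonds on our list? O6-C4 rises to a double bond. C9-C1 rises to a double bond. C4-C9 drops to a single bond.

Now read the reactant, `C[C@@H:1]1[O:6][CH:4]=[C:9]1OC(C)(C)C`, atom by atom. Its ring has four atoms, joined in the order O6, C1, C9, C4 and back to O6, with a double bond between C4 and C9. What sits on these atoms? C1 is the saturated ring carbon: it carries a methyl group and a hydrogen, and it is drawn as a stereocentre. C9 carries a tert-butoxy group and no hydrogen. That group is attached through its oxygen, and the oxygen is joined in turn to a carbon with three methyl groups. C4 carries one hydrogen. O6 carries nothing outside the ring; its two neighbours are C1 and C4.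

And the product, `C/[CH:1]=[C:9](/[CH:4]=[O:6])OC(C)(C)C`? It is an open chain, an unsaturated aldehyde, and the four-membered ring is gone. C4, with its hydrogen, and O6 make up the aldehyde group, and that group hangs on C9. C9 keeps its tert-butoxy group and is doubly bonded to C1. C1 keeps its methyl group and its hydrogen, and it is no longer a stereocentre. No hydrogen moves.

Walk round the ring once more and you see that all four bonds in play are ring bonds of the reactant. The reactant has one double bond among them, between C4 and C9. The product has two, between C4 and O6 and between C9 and C1, joined by the single bond C4-C9. The tert-butoxy group and the methyl group stand outside the ring, on C9 and C1, the two atoms that end up doubly bonded to each other. So how far along the road from this ring to that chain does the saddle point lie, and where does this step stand among its like?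

Energies are electronic, at B3LYP-D3(BJ)/def2-SVP in the gas phase, counted from the minimum at the reactant end of the path; how far a bond has come means the share made of its change in Wiberg bond order between the path's two ends. 24.2 kcal/mol up to the saddle point, -29.5 kcal/mol from end to end of the path. The saddle point has O6-C1 at 1.97 Å (bond order 0.54). There the breaking bond has come 44% of its way; in its class, 209 steps computed alike, the median is 48% and eight of ten lie between 45% and 57%: this step lies at the lower edge of that span, within a point of its end. These steps split at their median reaction energy, -27.6 kcal/mol: the more downhill half has its saddle points at a median of 48%, the other half at 50%: 2 points apart, the more downhill half the less far along, but step by step the tie is weak (a correlation of +0.23 between reaction energy and progress; under +0.50): in this class the two halves do not part clearly; this step is of the more downhill half. Three classes, computed alike and ordered by their median reaction energies, each with that median and, behind it, the median of how far the bonds have come at its saddle points: 205 steps of the kind a 1,3-dipolar cycloaddition of a nitrile sulfide to an alkyne: -75.4 kcal/mol, 18%; this step's own class, 209 steps: -27.6 kcal/mol, 48%; 46 steps of the kind a 1,3-shift of a silyl group from nitrogen to oxygen: +9.2 kcal/mol, 51%. A next step of this step's class has 9 points to allow for around the class's median: eight of ten or more of its steps keep within that.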